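Student: How high is the barrier when the carbamoyl group of `[H]/N=C(/N)[N@@H+]([O-])C(N)=O` moves from nitrogen to oxygen, and what does the saddle point look like?

Tutor: Let us begin where a forecaster began who saw only the drawn structures and no number. The forecaster pictured the carbamoyl carbon swinging from the positively charged nitrogen over onto the neighbouring negatively charged oxygen. It reasoned that the oxygen would already sit within bonding reach of that carbon, and that the carbon should take up the attacking oxygen with little resistance. The forecaster argued that a cationic nitrogen would grip its acyl group only weakly. It reasoned further that cancelling the two formal charges should release a good deal of energy. From these two thoughts the forecaster expected a barrier of the kind it associated with shifts between neighbouring atoms through a small ring, and it expected nothing like the cost of tearing a bond apart outright. For the geometry, the forecaster guessed that the breaking bond would be stretched only moderately beyond its usual length, while the forming bond should still be the longer one of the pair. On the place of the saddle point the forecaster thought the energy release would pull it toward the reactant side, but it judged that the small ring should demand reorganisation of both bonds, and it guessed a central transition state.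

Now read the structures yourself. The labelled reaction is `[H]/N=C(/N)[N@@H+:3]([O-:9])[C:1](N)=O>>[H]/N=C(/N)[NH:3][O:9][C:1](N)=O`. In the reactant, N3 carries a hydrogen, the oxygen O9, the carbamoyl carbon C1 and the amidine carbon, with a formal positive charge on N3 and a formal negative charge on O9. In the product `[H]/N=C(/N)[NH:3][O:9][C:1](N)=O` no formal charges remain. The bond C1-O9 forms. The bond N3-C1 breaks. The link between N3 and O9 is drawn the same on both sides, so at the transition state the reacting atoms C1, N3 and O9 make a ring of three atoms.

Take the geometry next, starting with the bond to nitrogen. The optimised reactant has N3-C1 measuring 1.54 Å at the reactant end of the path. At the saddle point the calculation finds N3-C1 measuring 1.62 Å at the transition state. On that distance, the forecast of 1.75 Å for N3-C1 was 0.13 Å too long, which counts as a hit. Turning to the bond to oxygen, the same structure shows C1-O9 measuring 1.74 Å, and once the shift is complete one finds C1-O9 measuring 1.38 Å at the product end of the path. The blind forecast of 1.90 Å for C1-O9 at the transition state was 0.16 Å too long. That this structure is a true saddle point is seen from a single imaginary frequency of 503i cm-1, and of the stretching of the two forming and breaking bonds in the imaginary mode, C1-O9 makes up 72%.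

Your question about height needs a convention, stated once: energies are given in electronic energy at ωB97M-V/def2-TZVP//B3LYP-D3(BJ)/def2-SVP in the gas phase, unless something else is named, and a barrier is counted from the minimum at the reactant end of the path. Three functionals were tried on one geometry: with the saddle point and the minima on both sides kept as optimised at B3LYP-D3(BJ)/def2-SVP, the barrier in electronic energy above the minimum at the reactant end of the path in the gas phase comes to 23.0 kcal/mol at B3LYP-D3(BJ)/def2-SVP, 21.6 kcal/mol at M06-2X/def2-TZVP and 21.4 kcal/mol at ωB97M-V/def2-TZVP. The value to set beside the estimate is a 21.4 kcal/mol barrier in electronic energy above the minimum at the reactant end of the path at ωB97M-V/def2-TZVP//B3LYP-D3(BJ)/def2-SVP in the gas phase. For this quantity, the blind forecast of 20.0 kcal/mol for the barrier in electronic energy above the minimum at the reactant end of the path at ωB97M-V/def2-TZVP//B3LYP-D3(BJ)/def2-SVP in the gas phase was 1.4 kcal/mol too low, which counts as a hit. Across the whole step the computed result is a reaction energy of -24.0 kcal/mol in electronic energy between the minima at the two ends of the path at ωB97M-V/def2-TZVP//B3LYP-D3(BJ)/def2-SVP in the gas phase.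

What remains is how far the bonding has come at the top of the path. One more convention is needed here: charges are IAO charges and bond orders are Wiberg bond orders in the IAO basis, at B3LYP-D3(BJ)/def2-SVP. The saddle point has C1-O9 with a bond order of 0.41 at the transition state and N3-C1 with a bond order of 0.59. Expressed as progress, C1-O9 has made 38% of its change in bond order, and N3-C1 has made 26% of its change in bond order. Over the pair, the two forming and breaking bonds have made 32% of their change in bond order on average. The course of the path is simple: along the path the bonds change in one stage. Concerning the place of the saddle point along it, the blind forecast that the transition state would be central does not hold: this is an early transition state.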